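`c1ccc(C[C@H:5]2[CH:2]=[CH:7][CH2:9]2)cc1>>c1ccc(C/[CH:5]=[CH:2]/[CH:7]=[CH2:9])cc1`

`CC(=O)c1ccc([C@H:5]2[CH:2]=[CH:7][CH2:9]2)cc1>>CC(=O)c1ccc(/[CH:5]=[CH:2]/[CH:7]=[CH2:9])cc1`

Read from left to right, both reactions drawn here are of one class: each is an electrocyclic ring opening of a cyclobutene.

The reacting core is the same in the benzyl member and the 4-acetylphenyl member: a four-membered ring of C5, C2, C7 and C9, with a double bond between C2 and C7, a methylene carbon at C9, and at C5 one hydrogen and one substituent. In each member one ring bond breaks, C5-C9, and no new bond forms between atoms that were unconnected. The other ring bonds change their drawn type in the same step: C5-C2 rises to a double bond, C7-C9 rises to a double bond, and C2-C7 drops to a single bond. The one group that is changed stands on C5, an atom of the breaking bond. In the benzyl member it is a methylene carbon bearing an unsubstituted phenyl ring; the phenyl ring stands one carbon away from C5. In the 4-acetylphenyl member a benzene ring is bonded directly to C5 and carries an acetyl group at the para position to that bond. Each product is an open chain of the four carbons C5, C2, C7 and C9, a diene ending in a methylene at C9, with the group on C5.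

Which barrier is the lower is said only for gaps over 1.0 kcal/mol; each structure is the one optimised at B3LYP-D3(BJ)/def2-SVP, whatever the level of its energy; the zero of both barriers is the reactant at its lowest located minimum; the barriers are given in electronic energy, in the gas phase. The benzyl member comes to a barrier of 34.4 kcal/mol at B3LYP/def2-SVP, the 4-acetylphenyl member to one of 27.4 kcal/mol; the 4-acetylphenyl member's is the lower by 7.0 kcal/mol. At B3LYP-D3(BJ)/def2-SVP, the benzyl member has a barrier of 33.4 kcal/mol and the 4-acetylphenyl member one of 27.5 kcal/mol; between the two lies a gap of 5.9 kcal/mol, the 4-acetylphenyl member being the lower. The benzyl member's barrier moves by -1.0 kcal/mol from B3LYP/def2-SVP to B3LYP-D3(BJ)/def2-SVP, the 4-acetylphenyl member's by +0.1 kcal/mol; taken as the 4-acetylphenyl member's barrier less the benzyl member's, the gap is -7.0 kcal/mol at B3LYP/def2-SVP and -5.9 kcal/mol at B3LYP-D3(BJ)/def2-SVP, a move of 1.1 kcal/mol. Across 177 counted pairs of 120 reactions in this class, 0.7 kcal/mol is the median size of a barrier's move and 0.1 kcal/mol that of a gap's; eight of ten gaps move by 0.8 kcal/mol or less; of the 113 pairs whose gap is called at B3LYP/def2-SVP, the order at B3LYP-D3(BJ)/def2-SVP is the same in 107, the reverse in none and too close to call in 6; this pair is one of those counted. Should a further pair of this class come up, the gap at B3LYP-D3(BJ)/def2-SVP is estimated as the gap at B3LYP/def2-SVP, plus or minus 0.8 kcal/mol in eight cases of ten; a barrier by itself moves by 0.7 kcal/mol in the median, at least twice as far as a gap (0.1 kcal/mol); how true either level is lies outside these numbers. The gap of this pair moves by 1.1 kcal/mol, which lies beyond the 0.8 kcal/mol that covers eight cases of ten; and the order stands: the lower barrier is the 4-acetylphenyl member's at B3LYP/def2-SVP and at B3LYP-D3(BJ)/def2-SVP.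

How often such an estimate holds was counted on some computed cases of the class; for further cases it may hold less often.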